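Start from the reaction as drawn: `C[Si](C)(C)C[C:2](=O)[O:3]/[CH:7]=[CH:1]\[CH:9]=[N:4]\C>>C[Si](C)(C)C[C:2](=O)[N:4](C)/[CH:9]=[CH:1]\[CH:7]=[O:3]`. On the left, C2 is a carbonyl carbon whose other carbon substituent is a methylene group bearing a trimethylsilyl group, and its remaining single bond runs to O3. O3 is also bonded to C7, a carbon that carries one hydrogen and is doubly bonded to C1. C1 carries one hydrogen too and is singly bonded to C9, and C9 is doubly bonded to N4, a nitrogen that bears a methyl group. The chain of O3, C7, C1, C9 and N4 links the oxygen that holds the acyl group to the nitrogen that receives it. On the right, the acyl group stands on N4, and O3 closes the chain as a carbonyl oxygen on C7.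

The step drawn here, read from left to right, is a 1,5-shift of an acyl group from oxygen to nitrogen. The bond N4-C2 forms and the bond O3-C2 breaks. Along the chain, N4-C9 drops to a single bond, C9-C1 rises to a double bond, C1-C7 drops to a single bond and C7-O3 rises to a double bond.

Two questions can be put to this one saddle point. How high does it stand above the reactant? And how far does that number differ from level to level? The saddle point and the minima on both sides were optimised at B3LYP-D3(BJ)/def2-SVP in the gas phase, and each other level in this discussion is a single point on those geometries. What follows is electronic energy at B3LYP-D3(BJ)/def2-SVP in the gas phase wherever nothing else is named, with each barrier counted from the reactant at its lowest located minimum.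

The differences come before the barriers themselves. With the functional of the geometry's level kept and another basis set in its place, in electronic energy in the gas phase, the change from B3LYP-D3(BJ)/def2-SVP to B3LYP-D3(BJ)/6-31G(d)//B3LYP-D3(BJ)/def2-SVP raises the barrier, counted from the reactant at its lowest located minimum, by 1.7 kcal/mol. With a second functional on that same basis set, in electronic energy in the gas phase, the change from B3LYP-D3(BJ)/def2-SVP to M06-2X/6-31G(d)//B3LYP-D3(BJ)/def2-SVP raises the barrier, counted from the reactant at its lowest located minimum, by 3.0 kcal/mol. Staying with the second functional on another basis set, in electronic energy in the gas phase, the change from B3LYP-D3(BJ)/def2-SVP to M06-2X/def2-TZVP//B3LYP-D3(BJ)/def2-SVP raises the barrier, counted from the reactant at its lowest located minimum, by 4.0 kcal/mol. Finally comes a third functional on that same basis set, and in electronic energy in the gas phase, the change from B3LYP-D3(BJ)/def2-SVP to ωB97M-V/def2-TZVP//B3LYP-D3(BJ)/def2-SVP raises the barrier, counted from the reactant at its lowest located minimum, by 3.0 kcal/mol.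

In the calculation itself, and in the same order of levels, on the geometries optimised at B3LYP-D3(BJ)/def2-SVP, the saddle point's and those of the minima on both sides, the barrier in electronic energy above the reactant at its lowest located minimum in the gas phase comes to 13.7 kcal/mol at B3LYP-D3(BJ)/def2-SVP, 15.4 kcal/mol at B3LYP-D3(BJ)/6-31G(d), 16.7 kcal/mol at M06-2X/6-31G(d), 17.7 kcal/mol at M06-2X/def2-TZVP and 16.7 kcal/mol at ωB97M-V/def2-TZVP.

Now the energy of the two sides of the step. The calculation gives a reaction energy of -6.1 kcal/mol in electronic energy between the separate, relaxed molecules of the two sides at B3LYP-D3(BJ)/def2-SVP in the gas phase. In the same order of levels, next come a reaction energy of -4.3 kcal/mol in electronic energy between the separate, relaxed molecules of the two sides at B3LYP-D3(BJ)/6-31G(d)//B3LYP-D3(BJ)/def2-SVP in the gas phase and a reaction energy of -2.8 kcal/mol in electronic energy between the separate, relaxed molecules of the two sides at M06-2X/6-31G(d)//B3LYP-D3(BJ)/def2-SVP in the gas phase. Then stand a reaction energy of -3.2 kcal/mol in electronic energy between the separate, relaxed molecules of the two sides at M06-2X/def2-TZVP//B3LYP-D3(BJ)/def2-SVP in the gas phase and a reaction energy of -3.3 kcal/mol in electronic energy between the separate, relaxed molecules of the two sides at ωB97M-V/def2-TZVP//B3LYP-D3(BJ)/def2-SVP in the gas phase.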